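Question: for `CC[C:7]#[C:2][CH2:6][O:5][S:9]C(C)(C)C>>CC[C:7](=[C:2]=[CH2:6])[S@:9](C(C)(C)C)=[O:5]`, how high is the barrier of this step, and how far does that number differ from level to level?

The bond C7-S9 has to be made and the bond C6-O5 has to be broken. In the reactant, O5 links the methylene carbon C6 to S9, S9 carries a tert-butyl group, and C7 carries an ethyl group at one end of the triple bond C7-C2. In the product, S9 is bonded to C7 and still holds O5 and the tert-butyl group. The drawing shows further changes: O5-S9 rises to a double bond and C2-C6 rises to a double bond. C7-C2, a triple bond in the reactant, is a double bond in the product. As drawn, from left to right, this step is a [2,3]-sigmatropic rearrangement of a propargylic sulfenate to an allenyl sulfoxide.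

The saddle point and the minima on both sides were optimised at B3LYP-D3(BJ)/def2-SVP, and every other level named here is a single point on those geometries. At the saddle point the reacting atoms form a ring of five atoms: C7, C2, C6, O5 and S9. Two questions are open. What barrier and what reaction energy belong to the geometry's own level? And what does each other level give for the same two quantities?

For the energies, unless something else is named, barriers are counted from the reactant at its lowest located minimum and given in electronic energy, in the gas phase, at B3LYP-D3(BJ)/def2-SVP. The calculation gives a 21.2 kcal/mol barrier above the reactant at its lowest located minimum, in electronic energy at B3LYP-D3(BJ)/def2-SVP in the gas phase. Beside it stands a 2.9 kcal/mol reaction energy between the reactant and the product, each at its lowest located minimum, in electronic energy at B3LYP-D3(BJ)/def2-SVP in the gas phase.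

The next level keeps the basis set of the geometry's own level and changes the functional. The step now has a 24.9 kcal/mol barrier above the reactant at its lowest located minimum, in electronic energy at B3LYP/def2-SVP//B3LYP-D3(BJ)/def2-SVP in the gas phase. With that comes a 6.2 kcal/mol reaction energy between the reactant and the product, each at its lowest located minimum, in electronic energy at B3LYP/def2-SVP//B3LYP-D3(BJ)/def2-SVP in the gas phase. What is the shift? In electronic energy in the gas phase, the change from B3LYP-D3(BJ)/def2-SVP to B3LYP/def2-SVP//B3LYP-D3(BJ)/def2-SVP raises the barrier, counted from the reactant at its lowest located minimum, by 3.7 kcal/mol.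

Now the basis set changes, and the functional of the geometry's own level stays. Here the step has a 20.0 kcal/mol barrier above the reactant at its lowest located minimum, in electronic energy at B3LYP-D3(BJ)/6-31G(d)//B3LYP-D3(BJ)/def2-SVP in the gas phase. Its partner is a 1.0 kcal/mol reaction energy between the reactant and the product, each at its lowest located minimum, in electronic energy at B3LYP-D3(BJ)/6-31G(d)//B3LYP-D3(BJ)/def2-SVP in the gas phase. And the shift? In electronic energy in the gas phase, the change from B3LYP-D3(BJ)/def2-SVP to B3LYP-D3(BJ)/6-31G(d)//B3LYP-D3(BJ)/def2-SVP lowers the barrier, counted from the reactant at its lowest located minimum, by 1.2 kcal/mol.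

The following level changes functional and basis set at once. For the step this yields a 23.6 kcal/mol barrier above the reactant at its lowest located minimum, in electronic energy at B3LYP/6-31G(d)//B3LYP-D3(BJ)/def2-SVP in the gas phase. Alongside stands a 4.4 kcal/mol reaction energy between the reactant and the product, each at its lowest located minimum, in electronic energy at B3LYP/6-31G(d)//B3LYP-D3(BJ)/def2-SVP in the gas phase. How large is the shift here? In electronic energy in the gas phase, the change from B3LYP-D3(BJ)/def2-SVP to B3LYP/6-31G(d)//B3LYP-D3(BJ)/def2-SVP raises the barrier, counted from the reactant at its lowest located minimum, by 2.4 kcal/mol.

The last level brings a different functional and a different basis set again. The saddle point then lies at a 23.2 kcal/mol barrier above the reactant at its lowest located minimum, in electronic energy at ωB97M-V/def2-TZVP//B3LYP-D3(BJ)/def2-SVP in the gas phase. The step comes with a -3.5 kcal/mol reaction energy between the reactant and the product, each at its lowest located minimum, in electronic energy at ωB97M-V/def2-TZVP//B3LYP-D3(BJ)/def2-SVP in the gas phase. One shift remains to be stated. In electronic energy in the gas phase, the change from B3LYP-D3(BJ)/def2-SVP to ωB97M-V/def2-TZVP//B3LYP-D3(BJ)/def2-SVP raises the barrier, counted from the reactant at its lowest located minimum, by 2.0 kcal/mol.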